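`F[C:4]F.CCC(=O)[C:9](C)=[CH2:5]>>CCC(=O)[C@:9]1(C)[C:4](F)(F)[CH2:5]1`

`F[C:4]F.COC(=O)C[C:9](C)=[CH2:5]>>COC(=O)C[C@:9]1(C)[C:4](F)(F)[CH2:5]1`

Taken from left to right as drawn, the one reaction is an addition of a singlet carbene to an alkene (cyclopropanation) and so is the other.

The single change between the two reactions is the group on C9: a propanoyl group in the propanoyl member, a (methoxycarbonyl)methyl group in the (methoxycarbonyl)methyl member. In the propanoyl member the carbonyl carbon of that group is bonded directly to C9; in the (methoxycarbonyl)methyl member a methylene carbon is bonded to C9, and this methylene carbon bears the ester group. On the left-hand side of each reaction stand two separate molecules: the carbene, whose carbon C4 carries two fluorine atoms, and an alkene with its double bond between the methylene end C5 and C9. On the right-hand side of each stands one molecule, built on a three-membered ring. Its ring atoms are C4, C5 and C9. The right-hand side has two bonds that the left-hand side lacks, C4-C5 and C4-C9. C5-C9 drops to a single bond, and no bond is gone. In both members the varied group stands directly on an atom whose bonds change: an alkene carbon on the left-hand side, a ring carbon on the right-hand side.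

Lower means further towards the negative; at 1.0 kcal/mol or less apart, two reaction energies are too close to call; reactants and products keep the structures optimised at B3LYP-D3(BJ)/def2-SVP, at whichever level their energy is computed; the four reaction energies are electronic energies, computed for the gas phase; a reaction energy is, for both members, the difference between the separate, relaxed molecules of the two sides, left-hand side subtracted from right-hand side. At B3LYP-D3(BJ)/def2-SVP the propanoyl member shows a reaction energy of -54.2 kcal/mol, the (methoxycarbonyl)methyl member one of -56.4 kcal/mol: the (methoxycarbonyl)methyl member is lower in reaction energy by 2.2 kcal/mol. The propanoyl member's reaction energy at B3LYP-D3(BJ)/def2-TZVP amounts to -45.1 kcal/mol, the (methoxycarbonyl)methyl member's to -47.6 kcal/mol, so that the (methoxycarbonyl)methyl member lies 2.5 kcal/mol lower. On paper, the (methoxycarbonyl)methyl member's reaction forwards and the propanoyl member's backwards add up to an exchange, whose energy is the (methoxycarbonyl)methyl member's reaction energy less the propanoyl member's. Putting B3LYP-D3(BJ)/def2-TZVP in place of B3LYP-D3(BJ)/def2-SVP shifts the propanoyl member's reaction energy by +9.1 kcal/mol and the (methoxycarbonyl)methyl member's by +8.8 kcal/mol; with its sign, the difference is -2.2 kcal/mol before and -2.5 kcal/mol after the change, 0.3 kcal/mol apart. In this class, where 106 pairs of 78 reactions are counted, a reaction energy shifts by 9.4 kcal/mol in the median, a difference by 0.3 kcal/mol (sizes only); eight in ten differences change by 0.8 kcal/mol at most; of 65 pairs with a lower member at B3LYP-D3(BJ)/def2-SVP, that member is still the lower at B3LYP-D3(BJ)/def2-TZVP in 61, the other one in none, and the call is too close in 4; this pair was itself counted. For a pair of the class that was not counted, no correction is applied: the difference at B3LYP-D3(BJ)/def2-SVP is taken over at B3LYP-D3(BJ)/def2-TZVP, and eight times out of ten that misses by 0.8 kcal/mol or less; the ranking is kept in 61 of 65 ranked pairs; one reaction energy alone shifts by 9.4 kcal/mol in the median, at least double the 0.3 kcal/mol of a difference; agreement between the two settings is counted; the accuracy of either level is a separate matter. This pair's own difference changes by 0.3 kcal/mol between the two settings, within the rule's 0.8 kcal/mol; the ranking is the same both times: the (methoxycarbonyl)methyl member lies lower at B3LYP-D3(BJ)/def2-SVP and at B3LYP-D3(BJ)/def2-TZVP.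

How often such an estimate holds was counted on some computed cases of the class; for further cases it may hold less often.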